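`C[C:5]([C:7](N)=[O:2])=[C:4](C)C`

The bonds to be made and broken lie among C4, C5, C7 and O2 in `C[C:5]([C:7](N)=[O:2])=[C:4](C)C>>C[C:5]1=[C:7](N)[O:2][C:4]1(C)C`. The steps classed with this one are steps that start from one molecule, taken from a public data set and computed anew; they share one pattern of bonds with it: a carbon-oxygen bond forms, a carbon-carbon single bond becomes a double bond, a carbon-carbon double bond becomes a single bond and a carbon-oxygen double bond becomes a single bond. Of a structure only the changing bonds, and which of them have an atom in common, decide on membership; 9 non-hydrogen atoms is the largest member's size. The step is an isomerisation of one neutral molecule, a primary amide with a carbon-carbon double bond next to its carbonyl group. C7 is the carbonyl carbon: it bears the amino group, is doubly bonded to O2 and is singly bonded to C5. C5 bears one methyl group and is doubly bonded to C4, which bears two methyl groups. The chain O2-C7-C5-C4 links the carbonyl oxygen to the outer carbon of that double bond. The one new link is C4-O2, which forms between these two ends. C5-C4 drops to a single bond, C7-C5 rises to a double bond, and C7-O2 drops to a single bond. No bond breaks outright. At the saddle point the four reacting atoms form a ring. The product holds a four-membered ring of one oxygen and three carbons: C4 now bears O2 beside its two methyl groups and C5, and C7, doubly bonded to C5, bears the amino group and the ring oxygen. Both barriers are electronic energies in the gas phase, counted from the minimum at the reactant end of the path, on geometries from B3LYP-D3(BJ)/def2-SVP. This step's barrier is 55.0 kcal/mol at M06-2X/def2-TZVP and 52.0 kcal/mol at ωB97M-V/def2-TZVP: it moves by -3.0 kcal/mol. Among the 123 steps of its class computed alike the median move is -2.5 kcal/mol; between -3.0 kcal/mol and -2.0 kcal/mol lie eight of ten: this step lies at the lower edge of that span. The barrier at ωB97M-V/def2-TZVP of a next step computed alike is estimated by its barrier at M06-2X/def2-TZVP with the class's median added, give or take 0.5 kcal/mol: in the class itself that held for eight of ten or more of the steps. With nothing added this step's barriers at M06-2X/def2-TZVP and at ωB97M-V/def2-TZVP lie 3.0 kcal/mol apart; with the median added the sum reads 52.5 kcal/mol and misses by 0.5 kcal/mol: within the allowance. This step is itself among the 123 steps counted.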